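What can be trusted before any calculation? Only the drawing. In `C/[C:8](=[S+:6]\[O-:2])C(C)C` the carbon C8 is doubly bonded to sulfur S6 and carries a methyl group and an isopropyl group, while S6 carries the oxygen O2. In `C/[C:8](=[S+:6]\[O-:2])C1OCCO1` everything is the same except that a dioxolane ring, attached through its carbon between the two oxygens, replaces the isopropyl group on C8. Both molecules meet the alkyne `[CH:1]#[C:3]C(F)(F)F`, whose C3 bears the trifluoromethyl group and whose C1 bears hydrogen. Two bonds form, C8-C1 and O2-C3, and they close a five-membered ring of C8, S6, O2, C3 and C1. The C8-S6 bond drops to a single bond, and the C1-C3 triple bond drops to a double bond. The change therefore sits directly on a reacting atom, one that takes on a new bond.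

What should such a change do? The forecaster judged the two groups alike in size at C8. The forecaster reasoned that the trifluoromethyl group would deplete the alkyne and that the barrier would depend on how high the occupied orbital of the other molecule lay. An isopropyl group should donate mildly and raise that orbital. The attached ring carbon of the dioxolane group should draw density from C8 through its two oxygens and lower it. The forecaster concluded that the isopropyl member would have the lower barrier and that a definite gap would separate the two.

For the energies that answer this, the level is ωB97M-V/def2-TZVP//B3LYP-D3(BJ)/def2-SVP in the gas phase and the energies are given in electronic energy, unless something else is named; a barrier is counted from the separated molecules. The blind forecast that the isopropyl member would have the lower barrier does not hold: the barrier in electronic energy above the separated molecules at ωB97M-V/def2-TZVP//B3LYP-D3(BJ)/def2-SVP in the gas phase for the isopropyl member, 22.2 kcal/mol, is higher than that for the 1,3-dioxolan-2-yl member, 20.6 kcal/mol. On the size of the gap, the blind forecast of 1.5 kcal/mol for the gap by which the isopropyl member would lie below the other, both barriers taken in electronic energy above the separated molecules at ωB97M-V/def2-TZVP//B3LYP-D3(BJ)/def2-SVP in the gas phase, came out 3.1 kcal/mol too large. Going from one member to the other, the barrier in electronic energy above the separated molecules at ωB97M-V/def2-TZVP//B3LYP-D3(BJ)/def2-SVP in the gas phase of the isopropyl member lies 1.6 kcal/mol above that of the 1,3-dioxolan-2-yl member.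

What, then, has to be known about each transition state? The bond at the changed carbon is the obvious place to look. How long is it? In the optimised structures, C8-C1 at the transition state of the isopropyl member, 2.25 Å, is longer than that bond at the transition state of the 1,3-dioxolan-2-yl member, 2.21 Å.

The other new bond, O2-C3, comes next, and then the charges on the reacting atoms. Bond orders are Wiberg bond orders in the IAO basis and charges are IAO charges, at B3LYP-D3(BJ)/def2-SVP. The two members are about the same in the O2-C3 distance, the charge on O2, the charge on C1 and the charge on C3, all at the transition state.

What of C8 itself, the atom carrying the change? The charge on C8 at the transition state of the 1,3-dioxolan-2-yl member, -0.13 e, is more negative than that at the transition state of the isopropyl member, -0.09 e.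

How far along the path do the two saddle points stand? The transition state is early in both members.

And where does the step end? The reaction energy in electronic energy between the separate, relaxed molecules of the two sides at ωB97M-V/def2-TZVP//B3LYP-D3(BJ)/def2-SVP in the gas phase for the isopropyl member, -52.9 kcal/mol, is higher than that for the 1,3-dioxolan-2-yl member, -56.9 kcal/mol.

A sceptic still wants one check, on the method used for the geometries. The barrier in electronic energy above the separated molecules at B3LYP-D3(BJ)/def2-SVP in the gas phase for the isopropyl member, 12.6 kcal/mol, is higher than that for the 1,3-dioxolan-2-yl member, 10.7 kcal/mol.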